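The bonds to be made and broken can be read off the drawn step, `CC[CH:10]=[C:1](C)C.C[C:3](=[O:2])[O:9][OH:7]>>CC[C@@H:10]1[C:1](C)(C)[O:7]1.C[C:3]([OH:2])=[O:9]`: C10-O7, C1-O7 and H7-O2 form, while O7-H7 and O7-O9 break. The step drawn here, read from left to right, is an epoxidation of an alkene by a peracid (the Prilezhaev reaction). On the alkene side, C1 carries two methyl groups, and C10 carries an ethyl group and one hydrogen. In the drawn product, C1-C10 has dropped to a single bond, and O7 is bonded to both C1 and C10 in a three-membered ring. On the peracid side, H7 passes from O7 to O2, O9-C3 rises to a double bond and C3-O2 drops to a single bond, and a carboxylic acid remains.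

The saddle point of this step and the minima on both sides were optimised at B3LYP-D3(BJ)/def2-SVP, and every other level named below is a single point on those geometries. How high is the barrier of the step at that level? How far does the number differ at the other levels? What is the reaction energy at each of them? For all that comes next, energies are given in electronic energy at B3LYP-D3(BJ)/def2-SVP in the gas phase and a barrier is counted from the separated molecules, unless something else is named.

The shifts come before the barriers themselves. The basis set is the first thing to change: in electronic energy in the gas phase, the change from B3LYP-D3(BJ)/def2-SVP to B3LYP-D3(BJ)/6-31G(d)//B3LYP-D3(BJ)/def2-SVP lowers the barrier, counted from the separated molecules, by 1.2 kcal/mol. The next level keeps that basis set and leaves out the dispersion term: in electronic energy in the gas phase, the change from B3LYP-D3(BJ)/def2-SVP to B3LYP/6-31G(d)//B3LYP-D3(BJ)/def2-SVP raises the barrier, counted from the separated molecules, by 4.0 kcal/mol. The remaining level brings a new functional and a new basis set in one move: in electronic energy in the gas phase, the change from B3LYP-D3(BJ)/def2-SVP to ωB97M-V/def2-TZVP//B3LYP-D3(BJ)/def2-SVP raises the barrier, counted from the separated molecules, by 11.3 kcal/mol.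

Now the barriers, in the same sequence. The geometry's own level gives a barrier of 6.8 kcal/mol at B3LYP-D3(BJ)/def2-SVP in the gas phase, in electronic energy, above the separated molecules. The change of basis set leaves a barrier of 5.6 kcal/mol at B3LYP-D3(BJ)/6-31G(d)//B3LYP-D3(BJ)/def2-SVP in the gas phase, in electronic energy, above the separated molecules. The next level brings a barrier of 10.8 kcal/mol at B3LYP/6-31G(d)//B3LYP-D3(BJ)/def2-SVP in the gas phase, in electronic energy, above the separated molecules. The remaining level gives a barrier of 18.1 kcal/mol at ωB97M-V/def2-TZVP//B3LYP-D3(BJ)/def2-SVP in the gas phase, in electronic energy, above the separated molecules.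

The reaction energies stand in the same sequence. The geometry's own level gives a reaction energy of -52.0 kcal/mol at B3LYP-D3(BJ)/def2-SVP in the gas phase, in electronic energy, between the separate, relaxed molecules of the two sides. The change of basis set leaves a reaction energy of -49.9 kcal/mol at B3LYP-D3(BJ)/6-31G(d)//B3LYP-D3(BJ)/def2-SVP in the gas phase, in electronic energy, between the separate, relaxed molecules of the two sides. The next level brings a reaction energy of -49.6 kcal/mol at B3LYP/6-31G(d)//B3LYP-D3(BJ)/def2-SVP in the gas phase, in electronic energy, between the separate, relaxed molecules of the two sides. The remaining level gives a reaction energy of -54.3 kcal/mol at ωB97M-V/def2-TZVP//B3LYP-D3(BJ)/def2-SVP in the gas phase, in electronic energy, between the separate, relaxed molecules of the two sides.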